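`C[Si:9](C)(C)[C@@H:3]1[CH:7]=[CH:4][CH:8]=[C:5]1F>>C[Si:9](C)(C)[C@H:7]1[CH:3]=[C:5](F)[CH:8]=[CH:4]1`

`C[Si:9](C)(C)[C@H:3]1[CH:7]=[CH:4][CH:8]=[C:5]1c1ccco1>>C[Si:9](C)(C)[C@@H:7]1[CH:3]=[C:5](c2ccco2)[CH:8]=[CH:4]1`

Each of the two reactions drawn here, read from left to right, is a [1,5]-sigmatropic shift of a silyl group around a cyclopentadiene ring.

What stays the same in the fluoro member and the 2-furyl member is the trimethylsilyl group, the five-membered carbon ring that carries it, and the set of bonds that change. Each reactant is a substituted cyclopentadiene with the silicon atom Si9 on C3, the one saturated ring carbon, which also bears a hydrogen. C3 is bonded to C7 and C5; the double bonds are drawn between C7 and C4 and between C8 and C5, and a single bond joins C4 to C8. In both reactions Si9-C7 forms and Si9-C3 breaks, C7 being a ring neighbour of C3. In the same step, C3-C5 and C4-C8 each rise to a double bond, while C7-C4 and C8-C5 each drop to a single bond. The one group that is changed stands on C5: a fluorine atom in the fluoro member, a furan ring joined through its carbon next to oxygen in the 2-furyl member. C5 is bonded directly to C3, so this group sits next to a reacting atom. Each product carries Si9 and a hydrogen on C7, with the group on C5, now a carbon of the C3-C5 double bond.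

Both members' barriers are counted from the reactant at its lowest located minimum; the geometries come from B3LYP-D3(BJ)/def2-SVP for both levels; gaps of 1.0 kcal/mol or less are left uncalled; every barrier below is an electronic energy in the gas phase.

At B3LYP-D3(BJ)/def2-SVP one finds a barrier of 16.8 kcal/mol for the fluoro member and of 15.4 kcal/mol for the 2-furyl member; between the two lies a gap of 1.4 kcal/mol, the 2-furyl member being the lower.

The fluoro member comes to a barrier of 16.3 kcal/mol at B3LYP-D3(BJ)/def2-TZVP, the 2-furyl member to one of 15.6 kcal/mol: the two lie 0.7 kcal/mol apart, too close to call.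

From B3LYP-D3(BJ)/def2-SVP to B3LYP-D3(BJ)/def2-TZVP the fluoro member's barrier moves by -0.5 kcal/mol and the 2-furyl member's by +0.2 kcal/mol; the 2-furyl member's barrier less the fluoro member's makes a gap of -1.4 kcal/mol before the change and of -0.7 kcal/mol after, a move of 0.7 kcal/mol.

With 132 pairs of 107 reactions of this class counted, 0.4 kcal/mol is the median size of a barrier's move and 0.3 kcal/mol that of a gap's; eight of ten gaps move by 0.6 kcal/mol or less; among the 98 pairs with a called gap at B3LYP-D3(BJ)/def2-SVP the order is the same at B3LYP-D3(BJ)/def2-TZVP for 93, the other way round for none and too close to call for 5; this pair is one of those counted.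

When a further pair of the class is taken up, what the gap is at B3LYP-D3(BJ)/def2-SVP serves as the estimate at B3LYP-D3(BJ)/def2-TZVP, and eight of ten stay within 0.6 kcal/mol of that; the barriers themselves move somewhat further: 0.4 kcal/mol in the median against 0.3 kcal/mol, less than twice as far; these numbers leave aside how near either level comes to the truth.

This pair's own move of the gap, 0.7 kcal/mol, lies beyond the 0.6 kcal/mol that covers eight cases of ten; the pair's order, called at B3LYP-D3(BJ)/def2-SVP, comes too close to call at B3LYP-D3(BJ)/def2-TZVP.

How often such an estimate holds was counted on some computed cases of the class; for further cases it may hold less often.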